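Begin with what is drawn, since nothing else can be trusted yet: `c1cc(S(=O)(N2CCC[C@H]2COC)=O)cc2c1N(CC[CH:1]=[CH2:7])C(=O)C2=O.c1(ccc([C:5]#[N+:3][O-:2])cc1)F>>C1CN(S(=O)(c2ccc3N(CC[C@H:1]4[O:2][N:3]=[C:5](c5ccc(cc5)F)[CH2:7]4)C(C(c3c2)=O)=O)=O)[C@H](COC)C1`. The reaction is a cycloaddition of a nitrile oxide to a terminal alkene. On the left, the alkene carbons C1 and C7 stand at the end of a two-carbon tether on the ring nitrogen of the substrate. C1 carries that chain and C7 is the terminal methylene. In the fluorophenyl nitrile oxide, C5 bears the aryl ring, N3 carries the formal positive charge and O2 the formal negative one. On the right, C7-C5 and C1-O2 are the new bonds, and the product holds a new five-membered ring.

Three things have to be known: the height of the barrier, and the lengths of C7-C5 and C1-O2 at the saddle point. The forecaster had the structures, the bonds that change, the method and what was asked, but no number. The forecaster reasoned that both new bonds would develop in a single transition state. It thought the tether would leave the alkene behaving like a simple alkyl alkene. It expected an early transition state, with the carbon-carbon bond further developed than the carbon-oxygen bond. The forecaster reasoned that O2 would approach more loosely at the more hindered carbon C1. For the barrier, it argued that the energy of forming the new bonds would offset the bending of the linear dipole. It thought that contact between the aryl ring and the large substrate could lower the barrier slightly.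

What can test all this? OrbMol v2 (a neural network potential) provided the energies and geometries. The potential approximates ωB97M-V with def2-TZVPD. A small network trained on like steps at the potential's target DFT level corrected geometries and energies alike. Gas-phase electronic energy is meant, counted from the separated molecules. How high, then, is the step? The calculation assigns it a barrier of 10.3 kcal/mol. The blind forecast of 11.0 kcal/mol for the barrier ended up 0.7 kcal/mol too high. The barrier rests on a single initial conformer.

And what separates the two sides of the drawn step? The energies show a reaction energy that comes to -51.2 kcal/mol, between the separated, relaxed molecules of the two sides.

A barrier says nothing about the bonds, so the structure of the transition state has to be examined next. Bond orders (Wiberg) and charges were taken from GFN2-xTB. How much bond order do the reacting bonds of the two reactants carry there? The optimised structure has C7-C1 with a bond order of 1.68 in the transition structure, C5-N3 with a bond order of 2.07 and N3-O2 with a bond order of 1.36. And the new bonds? The same structure has C7-C5 with a bond order of 0.27 and C1-O2 with a bond order of 0.20. Has charge moved between the reactants? The substrate has given up electron density at the saddle point, and the fluorophenyl nitrile oxide has taken up electron density at the transition state.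

Only the distances remain to be checked. For the carbon-carbon bond, the computed geometries give a C7-C5 distance of 2.17 Å at the transition state and a C7-C5 distance of 1.50 Å at the path's product end. The blind forecast of 2.25 Å for C7-C5 at the saddle point came out 0.08 Å too long. What of the carbon-oxygen bond? Its two pictures show a C1-O2 separation of 2.24 Å at the saddle point and a C1-O2 distance of 1.45 Å at the end of the path. The blind forecast of 2.40 Å for C1-O2 in the transition structure turned out 0.16 Å too long.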